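In `COc1ccc(/[CH:4]=[CH:7]\[CH2:8][O:9][C:3]#[N:1])cc1>>COc1ccc([C@@H:4]([CH:7]=[CH2:8])[N:1]=[C:3]=[O:9])cc1`, C4 carries one hydrogen and an aryl ring with a methoxy group para to C4, and it is doubly bonded to C7. C7 bears one hydrogen and links to the methylene carbon C8, and the aryl ring and C8 stand cis across that double bond. O9 sits on C8 and carries the cyano group, with C3 as its carbon and N1 as its nitrogen. The reactant is an allylic cyanate in which the atoms C4, C7, C8, O9, C3 and N1 run as an open chain, and these six atoms make up the ring of the transition state. The two ends of that chain join: N1-C4 forms and O9-C8 breaks. C7-C4 drops to a single bond, C8-C7 rises to a double bond and C3-O9 rises to a double bond, while N1-C3 goes from a triple to a double bond. The product is an isocyanate, in which C4 is a stereocentre bearing N1, the aryl ring, one hydrogen and a vinyl group with C8 as its methylene end. The numbers of 47 reactions of our own computing, each, as drawn, a [3,3]-sigmatropic rearrangement of an allylic cyanate or thiocyanate to an isocyanate or isothiocyanate, stand together on a card (a summary in numbers, counted over reactions of one class) of this reaction's class; without exception they start from an allyl cyanate. The card's members are told apart by the (Z) group on the end carbon of the allyl part of the cyanate; no other drawn feature differs among them. Electronic energies throughout, at ωB97M-V/def2-TZVP//B3LYP-D3(BJ)/def2-SVP in the gas phase; barriers are measured from the minimum at the reactant end of the path. On the card the middle eight tenths of the barriers run from 13.8 kcal/mol to 21.0 kcal/mol, around a median of 18.9 kcal/mol. Tried on its own members, each left out in turn, the median of the others misses the calculated barrier by 1.7 kcal/mol on the mean; 70% of these estimates lie within two kcal/mol. The estimate for this reaction is 19.0 kcal/mol: the median of the members beside it. Calculated, this reaction's barrier is 17.6 kcal/mol. This reaction's barrier falls inside the span of eight of ten of the card's barriers. At 1.4 kcal/mol too high, the estimate's miss is about as large as the card's mean error of 1.7 kcal/mol. At the saddle point, eight of ten of the card's reactions show N1-C4 at 2.42 Å to 2.66 Å; estimate 2.52 Å, calculation 2.63 Å; eight of ten of the card's reactions show O9-C8 at 2.02 Å to 2.08 Å; estimate 2.04 Å, calculation 2.05 Å.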